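How much does the barrier of this step depend on the level of theory?

Let us begin with the drawing, and take our time over it: `CCOc1cccc[n:9]1.[CH2:3]1[O:2][O:8]1>>CCOc1cccc[n+:9]1[O-:2].[CH2:3]=[O:8]`. On the left stands a six-membered aromatic ring with the nitrogen N9 in it. One ring carbon next to N9 carries an ethoxy group, and the other ring carbon next to N9 carries a hydrogen. The second molecule is a three-membered ring made of O2, O8 and the methylene carbon C3. Neither molecule has a formal charge. On the right, O2 sits on N9, with a formal positive charge on N9 and a formal negative charge on O2. O8 and C3 have left as a separate small molecule.

Now read off the bonds. N9-O2 forms. O2-O8 breaks, and O2-C3 breaks. O8-C3 rises to a double bond. The step drawn here, read from left to right, is an oxidation of a pyridine at nitrogen to its N-oxide by a dioxirane.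

The saddle point and the minima on both sides were optimised at B3LYP-D3(BJ)/def2-SVP. Every other level in this answer is a single point on those geometries. A barrier always belongs to some level, and that leaves several open questions. How high is the barrier at the geometry's own level? What does a new basis set alone do to that number? What happens with another functional? And what becomes of the reaction energy from level to level?

Unless something else is named, an energy here is an electronic energy at B3LYP-D3(BJ)/def2-SVP in the gas phase and a barrier is counted from the complex of the two partners. For the barrier, the calculation gives a 16.7 kcal/mol barrier in electronic energy above the complex of the two partners at B3LYP-D3(BJ)/def2-SVP in the gas phase. The whole step, from one end to the other, has a reaction energy that comes to -28.1 kcal/mol in electronic energy between the minima at the two ends of the path at B3LYP-D3(BJ)/def2-SVP in the gas phase.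

Take the basis set next, and keep the functional. The single point at B3LYP-D3(BJ)/def2-TZVP returns a 16.6 kcal/mol barrier in electronic energy above the complex of the two partners at B3LYP-D3(BJ)/def2-TZVP//B3LYP-D3(BJ)/def2-SVP in the gas phase. Going from B3LYP-D3(BJ)/def2-SVP to B3LYP-D3(BJ)/def2-TZVP//B3LYP-D3(BJ)/def2-SVP, in electronic energy in the gas phase, moves the barrier, counted from the complex of the two partners, by 0.1 kcal/mol: the two values count as about the same. For the two ends of the path, this single point yields a reaction energy that comes to -26.5 kcal/mol in electronic energy between the minima at the two ends of the path at B3LYP-D3(BJ)/def2-TZVP//B3LYP-D3(BJ)/def2-SVP in the gas phase.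

What about B3LYP/6-31G(d), whose name differs from that of the geometry's level in two places? This single point returns an 18.1 kcal/mol barrier in electronic energy above the complex of the two partners at B3LYP/6-31G(d)//B3LYP-D3(BJ)/def2-SVP in the gas phase. Going from B3LYP-D3(BJ)/def2-SVP to B3LYP/6-31G(d)//B3LYP-D3(BJ)/def2-SVP, in electronic energy in the gas phase, raises the barrier, counted from the complex of the two partners, by 1.4 kcal/mol. Its value for the whole step is a reaction energy that comes to -23.2 kcal/mol in electronic energy between the minima at the two ends of the path at B3LYP/6-31G(d)//B3LYP-D3(BJ)/def2-SVP in the gas phase.

One more single point remains, with another functional. Here the step has a 27.5 kcal/mol barrier in electronic energy above the complex of the two partners at ωB97M-V/def2-TZVP//B3LYP-D3(BJ)/def2-SVP in the gas phase. Going from B3LYP-D3(BJ)/def2-SVP to ωB97M-V/def2-TZVP//B3LYP-D3(BJ)/def2-SVP, in electronic energy in the gas phase, raises the barrier, counted from the complex of the two partners, by 10.8 kcal/mol. For the two ends of the path, this level yields a reaction energy that comes to -20.7 kcal/mol in electronic energy between the minima at the two ends of the path at ωB97M-V/def2-TZVP//B3LYP-D3(BJ)/def2-SVP in the gas phase.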